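The formyl member: `c1ccc([N+:3](=[CH2:5])[O-:8])cc1.O=C[CH:9]=[CH2:1]>>O=C[C@@H:9]1[CH2:5][N:3](c2ccccc2)[O:8][CH2:1]1`. The trifluoromethyl member: `c1ccc([N+:3](=[CH2:5])[O-:8])cc1.FC(F)(F)[CH:9]=[CH2:1]>>FC(F)(F)[C@@H:9]1[CH2:5][N:3](c2ccccc2)[O:8][CH2:1]1`. The two reactions shown share their class: either one, taken from left to right as drawn, is a 1,3-dipolar cycloaddition of a nitrone to an alkene.

The one change between the two structures is the group on C9: a formyl group in the formyl member, a trifluoromethyl group in the trifluoromethyl member. On the left-hand side of each reaction stand two molecules. One is the same in both: the nitrone `[CH2:5]=[N+:3]([O-:8])c1ccccc1`, in which the methylene carbon C5 is joined by a double bond to N3, N3 carries a phenyl ring and a formal positive charge, and O8, bonded to N3, carries a formal negative charge. The other is an alkene with a terminal methylene carbon C1 doubly bonded to C9: `[CH2:1]=[CH:9]C=O` in the formyl member and `[CH2:1]=[CH:9]C(F)(F)F` in the trifluoromethyl member. On the right-hand side of each stands one uncharged molecule, `O=C[C@H:9]1[CH2:1][O:8][N:3](c2ccccc2)[CH2:5]1` in the formyl member and `FC(F)(F)[C@H:9]1[CH2:1][O:8][N:3](c2ccccc2)[CH2:5]1` in the trifluoromethyl member, with a five-membered ring running C9, C5, N3, O8, C1 and back to C9. Two bonds are new on the right-hand side: C5-C9 forms, and O8-C1 forms. The double bonds C5-N3 and C9-C1 are gone: C5-N3 drops to a single bond, and C9-C1 drops to a single bond. The formal charges on N3 and O8 are gone as well. The changed group sits directly on C9, an atom whose bonds change: on the left-hand side C9 is an alkene carbon, and on the right-hand side it is a ring carbon bonded to C5 and C1.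

Either member's reaction energy is a difference between the separate, relaxed molecules of the two sides: right-hand side less left-hand side; lower means further towards the negative; at 1.0 kcal/mol or less apart, two reaction energies are too close to call; the level B3LYP-D3(BJ)/def2-SVP and the gas phase are common to the four reaction energies; reactants and products keep the structures optimised at B3LYP-D3(BJ)/def2-SVP, where their harmonic frequencies are computed as well; the zero-point-corrected energy of a molecule is its electronic energy together with what its harmonic vibrations hold at absolute zero. Taken in electronic energy, the reaction energy is -32.6 kcal/mol in the formyl member's case and -38.9 kcal/mol in the trifluoromethyl member's: the trifluoromethyl member is lower in reaction energy by 6.3 kcal/mol. In the zero-point-corrected energy the reaction energy of the formyl member is -28.2 kcal/mol and that of the trifluoromethyl member -34.3 kcal/mol; the two differ by 6.1 kcal/mol, with the trifluoromethyl member the lower. The trifluoromethyl member's reaction energy less the formyl member's equals the energy of an exchange on paper, in which the trifluoromethyl member's reaction runs forwards and the formyl member's backwards. The formyl member's reaction energy shifts by +4.4 kcal/mol between electronic energy and the zero-point-corrected energy; the trifluoromethyl member's shifts by +4.6 kcal/mol; the difference reads -6.3 kcal/mol in electronic energy and -6.1 kcal/mol in the zero-point-corrected energy and so changes by 0.2 kcal/mol. From 353 reactions of this class 286 pairs were formed and counted: a pair's difference changes by a median of 0.2 kcal/mol, against 4.3 kcal/mol for a reaction energy alone, both as sizes; in eight pairs out of ten the change is 0.5 kcal/mol or less; for the 195 pairs that can be ranked in electronic energy, the ranking in the zero-point-corrected energy is the same in 190, reversed in none and too close to call in 5; this pair was itself counted. For a pair of the class that was not counted, carry the difference in electronic energy over unchanged; eight times out of ten the difference in the zero-point-corrected energy lies within 0.5 kcal/mol of that; the lower member stays the lower in 190 of 195 pairs that can be ranked; the 0.2 kcal/mol of a difference compares with 4.3 kcal/mol for a reaction energy on its own: at least double; what is measured is the change of the kind of energy, not the error of the harmonic treatment. This pair: a change of 0.2 kcal/mol in the difference, within the 0.5 kcal/mol that covers eight pairs in ten; and the trifluoromethyl member keeps the lower reaction energy from electronic energy to the zero-point-corrected energy.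

How often such an estimate holds was counted on some computed cases of the class; for further cases it may hold less often.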